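What can be read off the structures before any energy is asked for? The reactant `[H]/N=[c:6]1/[n:9][cH:7][nH][n:4]1C` is a ring of five atoms. N4 carries a methyl group and is bonded to C6, which bears an imine nitrogen with its hydrogen outside the ring. N9 sits between C6 and C7, and C7 holds one hydrogen and is bonded to the ring nitrogen that carries a hydrogen of its own. That nitrogen is in turn the neighbour of N4.

The product `C[N:4]1N[CH:7]1[N:9]=[C:6]=N` keeps the methyl group on N4 but has a ring of three atoms, made of N4, its nitrogen neighbour and C7. For that ring to exist, N4-C7 forms. For the chain outside the small ring to exist, N4-C6 breaks. As drawn, C6 ends up between N9 and the outer nitrogen, with a double bond to each. At the saddle point the reacting atoms N4, C6, N9 and C7 form a ring of four atoms.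

Drawn lines say nothing about cost. How high is the barrier, and how does the number depend on the level named beside it? A convention has to be fixed before any answer: barriers are counted from the minimum at the reactant end of the path; unless something else is named they are given in electronic energy, in the gas phase, at B3LYP-D3(BJ)/def2-SVP. The structures of the saddle point and of the minima on both sides were optimised at B3LYP-D3(BJ)/def2-SVP; every other level is a single point on those structures.

What does each level give for the climb? In the calculation, keeping the structures of the saddle point and of the minima on both sides as B3LYP-D3(BJ)/def2-SVP gave them, the barrier in electronic energy above the minimum at the reactant end of the path in the gas phase is 84.2 kcal/mol at B3LYP-D3(BJ)/def2-SVP, 83.8 kcal/mol at B3LYP/def2-SVP and 80.5 kcal/mol at ωB97M-V/def2-TZVP.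

And where does the step end in energy? The geometry's own level yields a reaction energy in electronic energy between the minima at the two ends of the path at B3LYP-D3(BJ)/def2-SVP in the gas phase that comes to 37.4 kcal/mol. Next comes a reaction energy in electronic energy between the minima at the two ends of the path at B3LYP/def2-SVP//B3LYP-D3(BJ)/def2-SVP in the gas phase that comes to 36.0 kcal/mol. The third level returns a reaction energy in electronic energy between the minima at the two ends of the path at ωB97M-V/def2-TZVP//B3LYP-D3(BJ)/def2-SVP in the gas phase that comes to 35.1 kcal/mol.

What remains to be known is the size of each shift in the barrier against the geometry's own level. For the level with the same basis set, going from B3LYP-D3(BJ)/def2-SVP to B3LYP/def2-SVP//B3LYP-D3(BJ)/def2-SVP, in electronic energy in the gas phase, moves the barrier, counted from the minimum at the reactant end of the path, by 0.4 kcal/mol, which counts as about the same. For the remaining level, going from B3LYP-D3(BJ)/def2-SVP to ωB97M-V/def2-TZVP//B3LYP-D3(BJ)/def2-SVP, in electronic energy in the gas phase, lowers the barrier, counted from the minimum at the reactant end of the path, by 3.7 kcal/mol.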